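What can be trusted before any energy is mentioned? Only the structures, so they come first: `CCC/[C:2](C)=[S+:3]/[O-:7].CC(=O)[C:9]#[CH:6]>>CCC[C@@:2]1(C)[S:3][O:7][C:9](C(C)=O)=[CH:6]1`. C2 carries a propyl group and a methyl group and is doubly bonded to S3. S3 bears the formal positive charge and is joined to O7, which bears the formal negative charge. In the other molecule, C9 carries the acetyl group and C6 is the terminal carbon with its hydrogen. As drawn, from left to right, this step is a 1,3-dipolar cycloaddition of a sulfine (a thiocarbonyl oxide) to an alkyne.

What must change? Reading the two sides, C2-C6 forms and O7-C9 forms. C2-S3 drops to a single bond and C6-C9 drops to a double bond. The product as drawn has a five-membered ring of C2, S3, O7, C9 and C6.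

The drawing gives no height for any of this. The calculation locates the saddle point and the minima on both sides at B3LYP-D3(BJ)/def2-SVP. At the saddle point, the reacting atoms form a ring of five atoms. M06-2X/6-31G(d) and PBE0-D3(BJ)/def2-SVP enter as single points on those geometries. Two things remain open. How high is the barrier at each level? And how far does each single point stand from the level of the geometry?

Unless something else is named, an energy here is an electronic energy at B3LYP-D3(BJ)/def2-SVP in the gas phase, and a barrier is counted from the separated molecules. The count starts with a 9.8 kcal/mol barrier in electronic energy above the separated molecules at B3LYP-D3(BJ)/def2-SVP in the gas phase. What does the next level make of this saddle point? Its single point brings a 13.1 kcal/mol barrier in electronic energy above the separated molecules at M06-2X/6-31G(d)//B3LYP-D3(BJ)/def2-SVP in the gas phase. And the remaining level? There the calculation has a 9.1 kcal/mol barrier in electronic energy above the separated molecules at PBE0-D3(BJ)/def2-SVP//B3LYP-D3(BJ)/def2-SVP in the gas phase.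

Does the energy of the whole step need the same scrutiny? The starting figure is a reaction energy in electronic energy between the separate, relaxed molecules of the two sides at B3LYP-D3(BJ)/def2-SVP in the gas phase that comes to -64.2 kcal/mol. The first single point brings a reaction energy in electronic energy between the separate, relaxed molecules of the two sides at M06-2X/6-31G(d)//B3LYP-D3(BJ)/def2-SVP in the gas phase that comes to -68.1 kcal/mol. The second brings a reaction energy in electronic energy between the separate, relaxed molecules of the two sides at PBE0-D3(BJ)/def2-SVP//B3LYP-D3(BJ)/def2-SVP in the gas phase that comes to -71.3 kcal/mol.

What separates each single point from the barrier at the level of the geometry? Set against B3LYP-D3(BJ)/def2-SVP, M06-2X/6-31G(d)//B3LYP-D3(BJ)/def2-SVP raises the barrier, counted from the separated molecules, by 3.4 kcal/mol, both in electronic energy in the gas phase. And the other single point? Set against B3LYP-D3(BJ)/def2-SVP, PBE0-D3(BJ)/def2-SVP//B3LYP-D3(BJ)/def2-SVP moves the barrier, counted from the separated molecules, by 0.7 kcal/mol, which counts as about the same, both in electronic energy in the gas phase. Outside that comparison, ωB97M-V/def2-TZVP, which benchmarks usually find more accurate, gives this step a barrier of 20.4 kcal/mol and a reaction energy of -52.1 kcal/mol on the same geometries.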